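`C1[N:3]([CH2:5][C:9]#[CH:7])[CH2:6]1`

Let us start with the bonds that have to be made and broken. C7-H6 forms, C6-H6 breaks, and C5-N3 breaks. That is the whole list of bonds drawn differently on the two sides, apart from the multiple bonds that shift around them.

Here is the molecule on the board: `C1[N:3]([CH2:5][C:9]#[CH:7])[CH2:6]1`. We have a three-membered ring holding N3 and C6. N3 is bonded to the methylene carbon C5, C5 is bonded to C9, and C9 is bonded to the terminal alkyne carbon C7. H6 sits on the ring carbon C6. On the product side we draw two molecules, `[CH2:7]=[C:9]=[CH2:5]` and `C1[N:3]=[CH:6]1`. The former H6 now belongs to C7, the chain has left the nitrogen, and the small ring keeps its three atoms.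

We trace the reacting atoms round: H6, C6, N3, C5, C9, C7, and back to H6. That makes a ring of six atoms at the transition state. Within that loop N3-C6 rises to a double bond, C9-C5 rises to a double bond, and C7-C9 drops to a double bond. So every link of the loop is touched.

What do we want to know? Where on the path does the transition state lie? Does the hydrogen arrive at C7 while the chain is leaving N3, or does one of these events wait for the other? And how high is the top?

Two conventions go on the board, so that we all read the numbers alike. For the bonding, charges are IAO charges and bond orders are Wiberg bond orders in the IAO basis. For the energies, the level is B3LYP-D3(BJ)/def2-SVP in the gas phase and the energies are given in electronic energy, unless something else is named; a barrier is counted from the minimum at the reactant end of the path.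

Now we walk the path from the reactant end. We look at the gap between H6 and the alkyne terminus, and at the link from the chain to the nitrogen: the calculation gives that at 1% of the stretch of the path in which the bonds change the electronic energy at B3LYP-D3(BJ)/def2-SVP in the gas phase is 15.9 kcal/mol above the minimum at the reactant end of the path, with C7-H6 at 1.92 Å (bond order 0.05), C6-H6 at 1.10 Å (0.89), C5-N3 at 1.56 Å (0.94).

Next we ask for the place of the top. By the calculation, the transition state lies at 50% of the stretch of the path in which the bonds change.

Then we move on toward the product end and look at the same three contacts again. Who holds H6 now, and what remains between C5 and N3? There, the calculation finds, at 76% of the stretch of the path in which the bonds change the electronic energy at B3LYP-D3(BJ)/def2-SVP in the gas phase is 42.8 kcal/mol above the minimum at the reactant end of the path, with C7-H6 at 1.13 Å (bond order 0.84), C6-H6 at 1.88 Å (0.08), C5-N3 at 2.14 Å (0.19).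

That leaves the question of sequence for the new bond to hydrogen and the departing chain. According to the calculation, along the path C7-H6 and C5-N3 change together.

Finally the height of the top. The calculation gives a barrier of 50.1 kcal/mol in electronic energy above the minimum at the reactant end of the path at B3LYP-D3(BJ)/def2-SVP in the gas phase. With the energy taken again on the same geometries, it gives a barrier of 57.5 kcal/mol in electronic energy above the minimum at the reactant end of the path at ωB97M-V/def2-TZVP//B3LYP-D3(BJ)/def2-SVP in the gas phase.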